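Bonds to make in `COC(=O)[CH:1]=[N+:9]=[N-:6].CN(C)C(=O)[C:7]#[CH:2]>>COC(=O)[C@@H:1]1[N:9]=[N:6][CH:2]=[C:7]1C(=O)N(C)C`: C1-C7 and N6-C2. The step drawn here, read from left to right, is a 1,3-dipolar cycloaddition of a diazo compound to an alkyne. Nothing in the drawing breaks outright: C1-N9 drops to a single bond, and C7-C2 drops from a triple to a double bond. The diazo compound is methyl diazoacetate. C1 carries one hydrogen and the methyl ester group and is double-bonded to N9; N9 bears the formal plus charge, and the terminal N6 bears the formal minus charge. The alkyne is terminal: C2 carries one hydrogen, and C7 carries the dimethylamide carbonyl group. The product is a neutral five-membered ring of C1, N9, N6, C2 and C7, with no formal charges on N9 and N6, which are joined by a double bond. C1 is now a stereocentre with four different single-bonded partners: hydrogen, the ester carbon, N9 and C7. C2 and C7 are joined by the ring's carbon-carbon double bond. Every barrier here is an electronic energy at B3LYP-D3(BJ)/def2-SVP; each barrier stands above the separated molecules; every structure stays as optimised in the gas phase; a solvent model changes the energy alone. The barrier of this step is 13.6 kcal/mol in a conductor-like polarizable continuum model of acetonitrile, 13.0 kcal/mol in the SMD (solvation model based on density) continuum model of acetonitrile: a change of -0.6 kcal/mol. Among the steps counted for the class, 520 in all, the median shift of the barrier is -0.8 kcal/mol; eight of ten lie between -1.3 kcal/mol and -0.2 kcal/mol; this step, itself counted, lies within that span. For a further step that belongs to this class, the class's rule gives that step's barrier in the SMD model of acetonitrile as the one in the conductor-like model of acetonitrile less 0.8 kcal/mol, plus or minus 0.6 kcal/mol (so far does the span reach from its median); the margin tells how well the one model's barrier can stand in for the other's, nothing on either model's accuracy; at 0.6 kcal/mol the margin is over half of the median's 0.8 kcal/mol: the rule says which way the barrier shifts rather than how far. Taking this step as the case, 13.6 kcal/mol less 0.8 kcal/mol is 12.8 kcal/mol; in the SMD model of acetonitrile the calculation finds 13.0 kcal/mol, so that 0.2 kcal/mol lies between the two, inside the margin; had nothing been taken off, 0.6 kcal/mol would lie between the two.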